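Which bonds change in `[cH:9]1[cH:1][n:4][n:2][cH:10][n:11]1.CCC[CH:8]=[CH2:6]>>CCC[C@@H:8]1[C@@H:10]2[N:2]=[N:4][C@@H:1]([CH:9]=[N:11]2)[CH2:6]1`, and how high is the barrier of this step?

Two bonds have to be made, C1-C6 and C10-C8, and no bond has to be broken; the remaining changes are changes of bond order. The ring partner `[cH:9]1[cH:1][n:4][n:2][cH:10][n:11]1` is a six-membered ring of three nitrogens and three carbons. Going round it, the atoms run C9, C1, N4, N2, C10, N11 and back to C9. C1 and C10 stand opposite each other, with N4 and N2 on one path between them and C9 and N11 on the other. The second partner `[CH2:6]=[CH:8]CCC` is a terminal alkene: C6 is its methylene end, and C8 carries the propyl chain. As drawn, C6 joins C1 and C8 joins C10.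

In the alkene, C6-C8 drops to a single bond. C6 is then a ring methylene between C1 and C8, and C8 holds its hydrogen, the propyl chain, C6 and C10. In the ring, C1 and C10 each take on a new carbon neighbour, so each ends with four single bonds: C1 to its hydrogen, N4, C9 and C6, and C10 to its hydrogen, N2, N11 and C8. Hence C1-N4, C9-C1, N2-C10 and C10-N11 each drop to a single bond. Of the ring bonds, N4-N2 rises to a double bond, and C9-N11 rises to a double bond. The product `CCC[C@H:8]1[CH2:6][C@@H:1]2[CH:9]=[N:11][C@H:10]1[N:2]=[N:4]2` has C1 and C10 as bridgeheads, joined by three bridges of two atoms each: N4 and N2, C9 and N11, C6 and C8. All atoms of the two partners stay in the product: this step is an addition.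

How high is the barrier of this one step?

No structure was relaxed in a solvent: each number there rests on single points at the gas-phase geometries and is set against the gas phase; energies are electronic, at B3LYP-D3(BJ)/def2-SVP, the barrier counted from the complex of the two partners; 0.5 kcal/mol or less counts as about the same. For this step the calculation gives a barrier of 21.0 kcal/mol in the gas phase. The conductor-like model lowers the barrier by 1.1 kcal/mol in acetonitrile and lowers it by 0.6 kcal/mol in toluene. SMD lowers the barrier by 0.2 kcal/mol in acetonitrile and raises it by 0.7 kcal/mol in toluene: the first counts as about the same as in the gas phase. For toluene SMD leaves the barrier 1.3 kcal/mol above the conductor-like model's, the larger of the two gaps between the models. Charges are IAO charges. The labelled atoms are the eight atoms C1, C6, C8, C9, C10, N2, N4 and N11, the six of the ring and the two of the alkene double bond, and at them C1-C6 and C10-C8 form, N4-N2 and C9-N11 rise to double bonds, and C1-N4, N2-C10, C9-C1, C10-N11 and C6-C8 drop to single bonds. At the transition state the labelled atoms bear about as much charge, signs aside, as at the reactant end of the path. Of every 100 steps computed alike whose labelled atoms bear about as much charge, signs aside, at the transition state, acetonitrile in the conductor-like model lowers the barrier in 48, leaves it about the same in 35 and raises it in 17: this step is one of the 48 with the lower barrier; in SMD acetonitrile leaves this step's barrier about the same.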